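In `c1ccc([C:6]([CH:5]=[CH2:7])=[CH2:1])cc1.C=C[CH:4]=[O:3]>>C=C[C@@H:4]1[CH2:7][CH:5]=[C:6](c2ccccc2)[CH2:1][O:3]1`, the drawn structures place a phenyl ring on C6, one of the two inner carbons of the diene, and a vinyl group on C4, the carbonyl carbon of the aldehyde. As drawn, from left to right, this step is a hetero-Diels-Alder reaction of a diene with a heterodienophile. In `[CH2:7]=[CH:5][C:6](=[CH2:1])c1ccccc1` the double bonds are C6-C1 and C7-C5, linked through the single bond C5-C6. C1 and C7 are methylene ends that carry hydrogens alone; C5 carries one hydrogen, and C6 carries the phenyl ring and no hydrogen. In `C=C[CH:4]=[O:3]` the double bond C4-O3 is the reacting one: C4 carries one hydrogen besides the vinyl group, O3 has no other neighbour, and the carbon-carbon double bond of the vinyl group is unlabelled and stands unchanged in the product. Two bonds form. C7-C4 joins the methylene end next to C5 to the carbonyl carbon, and C1-O3 joins the methylene end next to the phenyl-bearing C6 to the oxygen. C7-C5, C6-C1 and C4-O3 each drop to a single bond, and C5-C6 rises to a double bond. At the saddle point the reacting atoms C1, C6, C5, C7, C4 and O3 form a ring of six atoms, in the endo arrangement. The product `C=C[C@@H:4]1[CH2:7][CH:5]=[C:6](c2ccccc2)[CH2:1][O:3]1` has a new ring of five carbons and one oxygen: C4 now bears O3, C7, the vinyl group and one hydrogen, with a defined configuration as drawn, and C1 is a methylene group bound to O3, while the ring double bond C5-C6 carries the phenyl ring on C6. Geometries from B3LYP-D3(BJ)/def2-SVP; on them electronic energies in the gas phase, barriers from the separated molecules. This step's barrier reads 20.2 kcal/mol at B3LYP-D3(BJ)/def2-SVP and 23.9 kcal/mol at B3LYP-D3(BJ)/def2-TZVP, a move by +3.7 kcal/mol. The 638 steps of its class computed alike show +3.9 kcal/mol in the median for that change, eight of ten between +3.0 kcal/mol and +4.9 kcal/mol: this step lies inside that span. In eight of ten or more of these steps the class's median, added to the barrier at B3LYP-D3(BJ)/def2-SVP, gave the barrier at B3LYP-D3(BJ)/def2-TZVP to within 1.0 kcal/mol: on a next step of the class computed alike allow for that much. This step's own sum, 24.1 kcal/mol, misses its barrier at B3LYP-D3(BJ)/def2-TZVP by 0.2 kcal/mol: within the allowance.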